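The groups on and next to the reacting atoms can be read off the reaction as drawn: `Br[c:4]1[cH:1][cH:8]o[cH:7]1.CO/[CH:9]=[CH:3]/[N+](=O)[O-]>>CO[C@@H:9]1[C@@H:7]2O[C@@H:8]([CH:1]=[C:4]2Br)[C@H:3]1[N+](=O)[O-]`. As drawn, from left to right, this step is a Diels-Alder reaction. One partner, `Br[c:4]1[cH:1][cH:8]o[cH:7]1`, is a furan with a bromine substituent; the other, `CO/[CH:9]=[CH:3]/[N+](=O)[O-]`, is an alkene with a methoxy group at one end and a nitro group at the other. In the furan the ring oxygen is bonded to C7 and to C8, and these two carbons are the ring positions that react. C7 carries a hydrogen and stands next to C4, which bears the bromine. C8 carries a hydrogen and stands next to C1, which also carries a hydrogen. In the alkene, C9 bears the methoxy group and one hydrogen, C3 bears the nitro group and one hydrogen, and these two groups stand trans across the C3-C9 double bond. Two bonds form: C8-C3 joins the nitro-bearing carbon to the ring carbon on the side of C1, and C7-C9 joins the methoxy-bearing carbon to the ring carbon on the side of the bromine. In the same step C3-C9 drops to a single bond, C8-C1 and C4-C7 each drop to a single bond, and C1-C4 rises to a double bond. At the saddle point the reacting atoms C7, C4, C1, C8, C3 and C9 form a ring of six atoms, and the shape is endo. The product is bicyclic: a new carbocycle is spanned by the oxygen, which now bridges C7 and C8, and the bromine sits on C4 of the new C1-C4 double bond. Both barriers are electronic energies in the gas phase, counted from the separated molecules, on geometries from B3LYP-D3(BJ)/def2-SVP. This step's barrier reads 23.1 kcal/mol at M06-2X/def2-TZVP and 22.7 kcal/mol at ωB97M-V/def2-TZVP, a move by -0.4 kcal/mol. Eight of ten of the 3,831 steps of its class computed alike show a move between -0.2 kcal/mol and +1.2 kcal/mol, with a median of +0.7 kcal/mol: this step lies under the lower end of that span. In eight of ten or more of these steps the class's median, added to the barrier at M06-2X/def2-TZVP, gave the barrier at ωB97M-V/def2-TZVP to within 0.9 kcal/mol: on a next step of the class computed alike allow for that much. Tried on this step: 23.8 kcal/mol expected, 22.7 kcal/mol found at ωB97M-V/def2-TZVP: off by 1.1 kcal/mol, outside the allowance.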